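The forecaster had a drawing to work from: the structures, the bonds that change, the level and the medium. It had no number from the calculation, neither an energy nor a distance. Here is the drawing: `c1cc([C:9]([CH:1]=[C:7]=[O:3])=[O:2])co1.C[C:8](C(F)(F)F)=[O:5]>>C[C@@:8]1(C(F)(F)F)[O:2][C:9](c2ccoc2)=[CH:1][C:7](=[O:3])[O:5]1`. As drawn, from left to right, this step is a [4+2] cycloaddition of an alpha-oxoketene with a carbonyl compound to a 1,3-dioxin-4-one. Partner A is `[O:3]=[C:7]=[CH:1][C:9](=[O:2])c1ccoc1`, which bears C1, O2, O3, C7 and C9, and partner B is `C[C:8](=[O:5])C(F)(F)F`, which bears O5 and C8.

Read it the way you would read any scheme before setting up a reaction. In partner A, C7 is the ketene carbon, double-bonded to both O3 and C1. C1 is joined to C9, and C9 carries O2 and a furan ring. O2, C9, C1 and C7 make an unbroken chain. In partner B, C8 carries O5, a methyl group and a trifluoromethyl group. O2-C8 forms and C7-O5 forms. C9-C1 rises to a double bond, while O2-C9, C1-C7 and C8-O5 each drop to a single bond. The product has a six-membered ring.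

The forecaster pictured the chain of four atoms as one conjugated unit and the ketone carbonyl as its two-atom partner. It reasoned that C7 would readily accept a nucleophile. It expected O5 to add there first, with C7-O5 well formed at the transition state. It expected O2-C8 to trail and to be still long at that point. The forecaster thought that the trifluoromethyl group would make C8 more electrophilic and O5 a weaker donor. It expected these two effects to roughly offset. The forecaster argued that the ketene would already be prepared for attack, and it reasoned that the stable new ring should also bear on the barrier. It expected the furan ring to stabilise the reactant and so to add to the barrier. The forecaster reasoned that one bond would still be long at the transition state. It also expected the trade of a ketene and a ketone for two single bonds and a conjugated ring to release considerable energy, so the transition state should come early on the path.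

Start with the height of the climb. Barriers are counted from the separated molecules; unless something else is named they are given in enthalpy, in the gas phase, at ωB97M-V/def2-TZVP//B3LYP-D3(BJ)/def2-SVP. On the geometries optimised at B3LYP-D3(BJ)/def2-SVP, the saddle point's and those of the minima on both sides, the barrier in enthalpy above the separated molecules in the gas phase comes to 4.6 kcal/mol at M06-2X/6-311+G(d,p), 5.5 kcal/mol at ωB97X-D/6-311+G(d,p) and 3.9 kcal/mol at ωB97M-V/def2-TZVP. The blind forecast of 20.0 kcal/mol for the barrier in enthalpy above the separated molecules at ωB97M-V/def2-TZVP//B3LYP-D3(BJ)/def2-SVP in the gas phase lies 16.1 kcal/mol over the calculated value. For the full step the calculation has a -27.7 kcal/mol reaction energy in enthalpy between the separate, relaxed molecules of the two sides at ωB97M-V/def2-TZVP//B3LYP-D3(BJ)/def2-SVP in the gas phase.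

What does each partner pay to reach its shape at the top of the climb? The electronic distortion energy of partner A at B3LYP-D3(BJ)/def2-SVP in the gas phase, 10.8 kcal/mol, is larger than that of partner B, 4.1 kcal/mol. Against that cost stands an electronic interaction energy of -18.2 kcal/mol between the two distorted partners at the transition state at B3LYP-D3(BJ)/def2-SVP in the gas phase.

The frontier orbitals come next. Partner A has the HOMO of partner A at -6.8 eV at B3LYP-D3(BJ)/def2-SVP and the LUMO of partner A at -1.7 eV at B3LYP-D3(BJ)/def2-SVP. Partner B has the HOMO of partner B at -7.9 eV at B3LYP-D3(BJ)/def2-SVP and the LUMO of partner B at -1.7 eV at B3LYP-D3(BJ)/def2-SVP. Set across from one another, the gap from the HOMO of partner A to the LUMO of partner B at B3LYP-D3(BJ)/def2-SVP, 5.2 eV, is smaller than the gap from the HOMO of partner B to the LUMO of partner A at B3LYP-D3(BJ)/def2-SVP, 6.2 eV.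

Now the two bonds that make the ring. The optimised structure has an O2-C8 distance of 2.11 Å at the transition state. The forecast of 2.35 Å for O2-C8 is 0.24 Å longer than the calculated value. For the other new bond it has a C7-O5 distance of 2.10 Å. The forecast of 1.75 Å for C7-O5 is 0.35 Å shorter than the calculated value. The finished ring has an O2-C8 distance of 1.42 Å at the product end of the path and a C7-O5 distance of 1.39 Å.

How far have the new bonds come on the way to that ring? The bond orders are of Wiberg's kind, in the IAO basis and the charges are IAO charges, at B3LYP-D3(BJ)/def2-SVP. Overall the partners carry a net charge of 0.02 e on partner A at the transition state and a net charge of -0.02 e on partner B at the transition state. In bond order the optimised structure has an O2-C8 bond order of 0.20 at the transition state and a C7-O5 bond order of 0.19. The old skeleton shows a C9-C1 bond order of 1.18, an O2-C9 bond order of 1.57 and a C1-C7 bond order of 1.47. At the transition state, O2-C8 and C7-O5 are about equally far along. On average the two forming bonds stand at 20% of their change in bond order at the transition state. The blind forecast that the transition state would be early holds: the transition state is early.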